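Let us start with what we can read off the board. The first reaction as drawn is `CC[C:5]#[N+:2][CH2-:8].FC(F)(F)[C:3]1=[CH:7]CCC1>>CC[C:5]1=[N:2][CH2:8][C@H:7]2CCC[C@@:3]12C(F)(F)F`. The open-chain molecule is `CC[C:5]#[N+:2][CH2-:8]`: C5 carries an ethyl group, N2 has a formal positive charge, and C8 is a methylene end with a formal negative charge. The other molecule, `FC(F)(F)[C:3]1=[CH:7]CCC1`, has a ring of five atoms with one double bond. On that double bond, C3 carries a trifluoromethyl group and C7 carries a hydrogen. Two bonds form, C5-C3 and C8-C7, while C3-C7 drops to a single bond and C5-N2 drops from a triple to a double bond. The drawn product has two five-membered rings sharing one bond.

The second reaction is the same drawing with one swap: its ring molecule is `O=[N+]([O-])[C:3]1=[CH:7]CCC1`, with a nitro group on C3 in place of the trifluoromethyl group. The change therefore sits directly on an atom that gains a bond.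

What should that swap do? The forecaster pictured the filled orbital of the ylide meeting the empty orbital of the double bond. The forecaster reasoned that the nitro group would conjugate with the double bond and pull that empty orbital down sharply. It reasoned that the trifluoromethyl group would withdraw only inductively and lower that orbital far less. The forecaster expected the nitro member to have the lower barrier, and it guessed a figure for the gap between the two.

The level is ωB97M-V/def2-TZVP//B3LYP-D3(BJ)/def2-SVP in the gas phase, the energies are given in electronic energy and a barrier is counted from the separated molecules, unless something else is named. Take the direction of the effect: the blind forecast that the nitro member would have the lower barrier holds: the barrier in electronic energy above the separated molecules at ωB97M-V/def2-TZVP//B3LYP-D3(BJ)/def2-SVP in the gas phase for the nitro member, -1.7 kcal/mol, is lower than that for the trifluoromethyl member, 2.2 kcal/mol. As for the size of the gap, the blind forecast of 7.0 kcal/mol for the gap by which the nitro member would lie below the other, both barriers taken in electronic energy above the separated molecules at ωB97M-V/def2-TZVP//B3LYP-D3(BJ)/def2-SVP in the gas phase, came out 3.1 kcal/mol too large. Stepping from the trifluoromethyl member to the nitro member, the barrier in electronic energy above the separated molecules at ωB97M-V/def2-TZVP//B3LYP-D3(BJ)/def2-SVP in the gas phase of the nitro member lies 3.9 kcal/mol below that of the trifluoromethyl member.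

Now we go to the saddle points themselves. The group we changed sits on C3. The bond to ask about next is C5-C3, the new bond at that very carbon. C5-C3 at the transition state of the trifluoromethyl member, 2.47 Å, is shorter than that bond at the transition state of the nitro member, 2.54 Å. Within the trifluoromethyl member, C5-C3 at the transition state of the trifluoromethyl member, 2.47 Å, is shorter than C8-C7, 2.54 Å. Then we turn to the nitro member, which shows lengths of 2.54 Å for C5-C3 and 2.51 Å for C8-C7 at the transition state of the nitro member.

To ask how far each bond has come, we need one convention: by bond order is meant the Wiberg bond order in the IAO basis, at B3LYP-D3(BJ)/def2-SVP. The two members are about the same in the C8-C7 distance and the mean share of their change in bond order that the two forming bonds have made, all at the transition state. C8-C7 and C5-C3 are about equally far along at the transition state of the trifluoromethyl member. How evenly do the two bonds change in each member? The synchronicity at the transition state of the trifluoromethyl member, 0.93, is larger than that at the transition state of the nitro member, 0.69. And where on the path do the saddle points sit? The transition state is early in both members.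

Where does each path end? The trifluoromethyl member ends in `CCC1=NC[C@H]2CCC[C@@]12C(F)(F)F` and the nitro member in `CCC1=NC[C@H]2CCC[C@@]12[N+](=O)[O-]`. The reaction energy in electronic energy between the separate, relaxed molecules of the two sides at ωB97M-V/def2-TZVP//B3LYP-D3(BJ)/def2-SVP in the gas phase for the trifluoromethyl member, -80.7 kcal/mol, and that for the nitro member, -80.4 kcal/mol, are about the same.

Does the barrier go along with the C5-C3 distance at the transition state in this pair?

In this pair the lower barrier in electronic energy above the separated molecules at ωB97M-V/def2-TZVP//B3LYP-D3(BJ)/def2-SVP in the gas phase goes with the longer C5-C3 distance at the transition state.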